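Let us look at what sits around the ring before anything moves: `CC(=O)OC[C:1]1=[C:3](C)[CH2:8][N:5]=[N:4][CH2:7]1>>CC(=O)OC[C:1]([C:3](C)=[CH2:8])=[CH2:7].[N:5]#[N:4]`. The ring on the left has six atoms. C1 carries a methylene group bearing the acetate ester, and C3 carries a methyl group. C1 and C3 share the ring double bond. C7 and C8 are ring methylene carbons, with C7 attached to N4 and C8 attached to N5.

As drawn, from left to right, this step is a retro-Diels-Alder loss of dinitrogen from a 3,6-dihydropyridazine to a diene.

Reading across the arrow, C8-N5 and C7-N4 break, C8-C3 and C1-C7 rise to double bonds, C3-C1 drops to a single bond, and N4-N5 becomes the triple bond of dinitrogen.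

From the structures one would expect the electrons to flow around the ring in a concerted motion. The forecaster reasoned that both carbon-nitrogen bonds should stretch in concert. It expected a barrier beneath that of a stepwise radical fragmentation of an azo compound. The forecaster reasoned that a weak azo double bond would become a very strong triple bond. It expected a strongly downhill reaction from the stable dinitrogen and the conjugated diene.

Now we need a number, so we fix our convention: barriers are counted from the reactant at its lowest located minimum; unless something else is named they are given in electronic energy, in the gas phase, at ωB97M-V/def2-TZVP//B3LYP-D3(BJ)/def2-SVP. For this saddle point we write down a barrier in electronic energy above the reactant at its lowest located minimum at ωB97M-V/def2-TZVP//B3LYP-D3(BJ)/def2-SVP in the gas phase that comes to 14.8 kcal/mol. On the height of the climb, the blind forecast of 26.0 kcal/mol for the barrier in electronic energy above the reactant at its lowest located minimum at ωB97M-V/def2-TZVP//B3LYP-D3(BJ)/def2-SVP in the gas phase came out 11.2 kcal/mol too high.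

We can quote this same saddle point in other kinds of energy. Zero-point energy is the vibrational energy that a molecule keeps even in its lowest vibrational state. With that term included we have a barrier in electronic energy with zero-point energy above the reactant at its lowest located minimum at ωB97M-V/def2-TZVP//B3LYP-D3(BJ)/def2-SVP in the gas phase that comes to 13.0 kcal/mol. Enthalpy comes next, as a barrier in enthalpy above the reactant at its lowest located minimum at ωB97M-V/def2-TZVP//B3LYP-D3(BJ)/def2-SVP in the gas phase that comes to 13.2 kcal/mol. Then we reach free energy, with a barrier in free energy (harmonic, 1 atm) above the reactant at its lowest located minimum at ωB97M-V/def2-TZVP//B3LYP-D3(BJ)/def2-SVP in the gas phase that comes to 12.9 kcal/mol. The other standard state gives a barrier in free energy (harmonic, 1 M) above the reactant at its lowest located minimum at ωB97M-V/def2-TZVP//B3LYP-D3(BJ)/def2-SVP in the gas phase that comes to 12.9 kcal/mol. The treatment of the low modes brings us to a barrier in free energy (low modes after Grimme, 1 atm) above the reactant at its lowest located minimum at ωB97M-V/def2-TZVP//B3LYP-D3(BJ)/def2-SVP in the gas phase that comes to 13.0 kcal/mol. Its counterpart at the other standard state is a barrier in free energy (low modes after Grimme, 1 M) above the reactant at its lowest located minimum at ωB97M-V/def2-TZVP//B3LYP-D3(BJ)/def2-SVP in the gas phase that comes to 13.0 kcal/mol.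

Now we keep the geometries and vary the level: the barrier in electronic energy above the reactant at its lowest located minimum in the gas phase, always with the saddle point and the minima on both sides as optimised at B3LYP-D3(BJ)/def2-SVP, comes to 11.4 kcal/mol at B3LYP-D3(BJ)/def2-SVP, 10.8 kcal/mol at B3LYP-D3(BJ)/6-31G(d), 10.2 kcal/mol at B3LYP-D3(BJ)/def2-TZVP, 13.8 kcal/mol at M06-2X/def2-TZVP and 14.8 kcal/mol at ωB97M-V/def2-TZVP. We can also set each level against the one used for the geometries. In electronic energy in the gas phase, the change from B3LYP-D3(BJ)/def2-SVP to B3LYP-D3(BJ)/6-31G(d)//B3LYP-D3(BJ)/def2-SVP moves the barrier, counted from the reactant at its lowest located minimum, by 0.7 kcal/mol, which counts as about the same. In electronic energy in the gas phase, the change from B3LYP-D3(BJ)/def2-SVP to B3LYP-D3(BJ)/def2-TZVP//B3LYP-D3(BJ)/def2-SVP lowers the barrier, counted from the reactant at its lowest located minimum, by 1.2 kcal/mol. In electronic energy in the gas phase, the change from B3LYP-D3(BJ)/def2-SVP to M06-2X/def2-TZVP//B3LYP-D3(BJ)/def2-SVP raises the barrier, counted from the reactant at its lowest located minimum, by 2.3 kcal/mol.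

Where does the step lead? The calculation shows a -36.3 kcal/mol reaction energy in electronic energy between the minima at the two ends of the path at ωB97M-V/def2-TZVP//B3LYP-D3(BJ)/def2-SVP in the gas phase. We also write a -31.3 kcal/mol reaction energy in electronic energy between the minima at the two ends of the path at B3LYP-D3(BJ)/def2-SVP in the gas phase. The step has a -34.5 kcal/mol reaction energy in electronic energy between the separate, relaxed molecules of the two sides at ωB97M-V/def2-TZVP//B3LYP-D3(BJ)/def2-SVP in the gas phase. The blind forecast of -41.0 kcal/mol for the reaction energy in electronic energy between the separate, relaxed molecules of the two sides at ωB97M-V/def2-TZVP//B3LYP-D3(BJ)/def2-SVP in the gas phase came out 6.5 kcal/mol too low.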